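How much does the barrier of this step depend on the level of theory?

That is a good question, and we can take it slowly, starting with the drawing: `C[C:7]1=[C:9](c2cc(F)cc(F)c2)[CH2:3]S[CH2:6]1>>C[c:7]1[c:9](-c2cc(F)cc(F)c2)[cH:3]s[cH:6]1.[H][H]`. Look at the ring on the left. It has five members: the sulfur, C3, C9, C7 and C6. C3 and C6 are the two methylene carbons, and each is bonded directly to the sulfur. Next to C3 stands C9, which carries the difluorophenyl group. Next to C6 stands C7, which carries the methyl group. C9 and C7 share the one double bond of the ring. The hydrogens that react are H3 on C3 and H6 on C6.

The right side of the drawing shows what has to happen. H3-C3 breaks, C6-H6 breaks, and H3-H6 forms, so the two hydrogens leave as one molecule. In the ring, C3-C9 rises to a double bond, C7-C6 rises to a double bond, and C9-C7 drops to a single bond. The step drawn here, read from left to right, is a loss of dihydrogen from a five-membered ring (a 1,4-elimination across the ring).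

Now to your question. The saddle point and the minima on both sides of it were optimised at B3LYP-D3(BJ)/def2-SVP, in the gas phase. Every other level is a single point on those geometries. Two things are open. How high is the barrier at the geometry's own level? And what does each of the other levels do to that number?

Unless something else is named, barriers are counted from the reactant at its lowest located minimum and given in electronic energy, in the gas phase, at B3LYP-D3(BJ)/def2-SVP.

Let us take the shifts before the barriers themselves, one functional after another. Start with the level that brings another functional and another basis set at once: going from B3LYP-D3(BJ)/def2-SVP to M06-2X/6-311+G(d,p)//B3LYP-D3(BJ)/def2-SVP, in electronic energy in the gas phase, raises the barrier, counted from the reactant at its lowest located minimum, by 5.8 kcal/mol. Next, take a level with the basis set of the geometry: going from B3LYP-D3(BJ)/def2-SVP to ωB97X-D/def2-SVP//B3LYP-D3(BJ)/def2-SVP, in electronic energy in the gas phase, raises the barrier, counted from the reactant at its lowest located minimum, by 5.5 kcal/mol. Then take that same functional with its other basis set: going from B3LYP-D3(BJ)/def2-SVP to ωB97X-D/def2-TZVP//B3LYP-D3(BJ)/def2-SVP, in electronic energy in the gas phase, raises the barrier, counted from the reactant at its lowest located minimum, by 5.1 kcal/mol.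

Now the barriers themselves, in the same order of levels, with the geometry's own level at the head. In the calculation, the barrier in electronic energy above the reactant at its lowest located minimum in the gas phase, always with the saddle point and the minima on both sides as optimised at B3LYP-D3(BJ)/def2-SVP, comes to 59.3 kcal/mol at B3LYP-D3(BJ)/def2-SVP, 65.1 kcal/mol at M06-2X/6-311+G(d,p), 64.8 kcal/mol at ωB97X-D/def2-SVP and 64.4 kcal/mol at ωB97X-D/def2-TZVP.

What lies between the two sides of the reaction? For the geometry's own level, the computed answer is a reaction energy that comes to 16.1 kcal/mol in electronic energy between the separate, relaxed molecules of the two sides at B3LYP-D3(BJ)/def2-SVP in the gas phase. Beside it stands a reaction energy that comes to 17.9 kcal/mol in electronic energy between the separate, relaxed molecules of the two sides at M06-2X/6-311+G(d,p)//B3LYP-D3(BJ)/def2-SVP in the gas phase. Next comes a reaction energy that comes to 19.7 kcal/mol in electronic energy between the separate, relaxed molecules of the two sides at ωB97X-D/def2-SVP//B3LYP-D3(BJ)/def2-SVP in the gas phase. Then comes a reaction energy that comes to 17.2 kcal/mol in electronic energy between the separate, relaxed molecules of the two sides at ωB97X-D/def2-TZVP//B3LYP-D3(BJ)/def2-SVP in the gas phase.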